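In `Fc1ccc([N:8]=[N+:1]=[N-:9])cc1.C/[CH:4]=[CH:7]/OC(F)(F)F>>C[C@H:4]1[N:9]=[N:1][N:8](c2ccc(F)cc2)[C@@H:7]1OC(F)(F)F`, the azide carries a fluorophenyl ring on N8, N1 stands in the middle of its nitrogen chain, and N9 is the open terminal atom. As drawn, N1 bears a formal positive charge and N9 a formal negative charge. The alkene has a methyl group on C4 and a trifluoromethoxy group, attached through its oxygen, on C7. These two substituents stand trans across the double bond, and C4 and C7 each also carry one hydrogen.

Two bonds form, N8-C7 and N9-C4. N8, with its aryl ring, thus meets the carbon that bears the oxygen substituent, and N9 meets the carbon that bears the methyl group. C7-C4 drops to a single bond, and N8-N1 drops to a single bond. In the product, C4, N9, N1, N8 and C7 make up a ring of five atoms, with a double bond between N9 and N1 and the fluorophenyl ring on N8. The product as drawn has no formal charges. No bond inside the fluorophenyl ring or the trifluoromethoxy group is drawn as changing.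

The step drawn here, read from left to right, is a 1,3-dipolar cycloaddition of an azide to an alkene.

The drawings say which atoms meet; the energies and bond orders along the path have to come from the calculation. The setting, unless another is named: electronic energy, B3LYP-D3(BJ)/def2-SVP, the gas phase, with a barrier measured from the complex of the two partners. In addition, the bond orders are of Wiberg's kind, in the IAO basis.

Of the atoms drawn, N8 and C7 make one pair and N9 and C4 the other, and each pair is read along the path by its distance and its bond order. On the climb, these two pairs stand as follows: at 26% of the stretch of the path in which the bonds change, the electronic energy at B3LYP-D3(BJ)/def2-SVP in the gas phase is 19.2 kcal/mol above the complex of the two partners, with N8-C7 at 2.30 Å (bond order 0.17), N9-C4 at 2.28 Å (0.20).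

Where does the transition state lie? The transition state is reached at 41% of the stretch of the path in which the bonds change. Judged by how far the bond changes have come at the transition state, 34% on average (under 40% early, over 60% late), the transition state is early; the per cent of the stretch says where it lies on the way, which is another measure.

How high is the barrier at that saddle point? The calculation gives a barrier of 21.3 kcal/mol in electronic energy above the complex of the two partners at B3LYP-D3(BJ)/def2-SVP in the gas phase. Right beside it stands a barrier of 26.4 kcal/mol in electronic energy above the complex of the two partners at ωB97M-V/def2-TZVP//B3LYP-D3(BJ)/def2-SVP in the gas phase. The path runs in one stage.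

And how do N8-C7 and N9-C4 stand on the descent from the saddle point? At 97% of the stretch of the path in which the bonds change, the electronic energy at B3LYP-D3(BJ)/def2-SVP in the gas phase is 10.9 kcal/mol below the complex of the two partners, with N8-C7 at 1.60 Å (bond order 0.90), N9-C4 at 1.51 Å (0.96).

From the point at 97% of that stretch the energy has 12.4 kcal/mol yet to fall to the minimum at the product end of the path. The step has a reaction energy that comes to -23.3 kcal/mol in electronic energy between the minima at the two ends of the path at B3LYP-D3(BJ)/def2-SVP in the gas phase.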